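`COC[c:6]1[n:2][s:8][c:1](=O)[o:4]1`

In the reactant as drawn, a methoxymethyl group stands on C6 and a carbonyl oxygen on C1; C6 is also bonded to N2 and O4, and C1 to S8 and O4. The step reads `COC[c:6]1[n:2][s:8][c:1](=O)[o:4]1>>COC[C:6]#[N+:2][S-:8].O=[C:1]=[O:4]`. As drawn, from left to right, this step is a loss of carbon dioxide from a 1,3,4-oxathiazol-2-one to a nitrile sulfide. The reactant `COC[c:6]1[n:2][s:8][c:1](=O)[o:4]1` is a single five-membered ring. On the product side stand two separate molecules: the open-chain nitrile sulfide `COC[C:6]#[N+:2][S-:8]` and carbon dioxide `O=[C:1]=[O:4]`. Two bonds break, C6-O4 and S8-C1, and no bond joins a new pair of atoms. In the nitrile sulfide, C6-N2 is drawn as a triple bond, N2 bears a formal positive charge, and the terminal S8 bears a formal negative charge. In carbon dioxide, C1 is joined by double bonds to O4 and to the former carbonyl oxygen. Reaction energies are differences between the separate, relaxed molecules of the two sides; electronic energies in the gas phase are used throughout; one set of geometries, optimised at B3LYP-D3(BJ)/def2-SVP, serves both levels. The reaction energy of this step is 17.8 kcal/mol at M06-2X/def2-TZVP, 22.0 kcal/mol at ωB97M-V/def2-TZVP: a shift of +4.2 kcal/mol. Among the 261 steps counted for this class, the median shift is +4.7 kcal/mol and eight of ten fall between +4.4 kcal/mol and +5.0 kcal/mol; this step, one of those counted, lies under that span. For a further step in this class, add 4.7 kcal/mol to the value at M06-2X/def2-TZVP, and the result estimates that step's reaction energy at ωB97M-V/def2-TZVP, give or take 0.3 kcal/mol (how far that span reaches from its median); the margin tells how well the one level can stand in for the other in this class, not how accurate either is. On this step: 17.8 kcal/mol plus 4.7 kcal/mol gives 22.5 kcal/mol, against 22.0 kcal/mol at ωB97M-V/def2-TZVP; the two values lie 0.5 kcal/mol apart, outside the margin.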